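`CO[C@@H]1O[C@H](C(=O)O)[C@H]([O:12][C@H:9]2[C@@H:10]([NH:6]C(C)=O)[C@@H:1]([OH:2])[C@@H:7]([NH2:4])[C@H:3]([CH3:8])[O:11]2)[C@@H](O)[C@@H]1NC(C)=O`

The part that moves is the ring C9-C10-C1-C7-C3-O11, a sugar ring with O11 as its one oxygen member, tied through O12 to a second sugar ring that carries a carboxylic acid, a methoxy group and an acetamide.

`CO[C@@H]1O[C@H](C(=O)O)[C@H]([O:12][C@H:9]2[C@@H:10]([NH:6]C(C)=O)[C@@H:1]([OH:2])[C@@H:7]([NH2:4])[C@H:3]([CH3:8])[O:11]2)[C@@H](O)[C@@H]1NC(C)=O`

The step is a tetrahydropyran ring leaving its chair. Quick inventory for my notes: O12 sits on C9, the acetamide nitrogen N6 on C10, the hydroxyl oxygen O2 on C1, the amine nitrogen N4 on C7 and the methyl carbon C8 on C3. A neural network potential, OrbMol v2, supplied both geometries and energies. C1 lies opposite O11, with C10 and C7 as its neighbours. O12 on C9 is equatorial, N6 on C10 is axial, O2 on C1 is equatorial, N4 on C7 is axial and C8 on C3 is axial in the starting chair. The path starts from this chair, which need not be the lower one.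

The forecaster, given only the drawing and the motion, judged this a poor chair: N6 and N4 sat axial on the same face and pressed on each other across C1, while the axial methyl C8 on the opposite face crowded the axial hydrogens on C9 and C1. O12 got no stabilising help from O11 and lay beside the bulky amide on N6. Flattening the ring towards the half-chair-like transition state was expected to splay those axial groups apart, releasing part of the strain on the way up and pulling the barrier under the normal value for an unstrained ring of this kind. Against that, the forecaster counted the hydrogen bonds the gas-phase start probably held, from the O2 hydroxyl to N4 or the amide and from the amide hydrogen on N6 towards N4, which had to stretch or break as the torsions changed. Eclipsing around C10-C1 and C1-C7, both carrying polar groups, added some further cost. The large arm at O12 was taken to follow mostly passively, with a small penalty from its contacts with the amide. On balance the forecaster settled on a barrier moderately below the usual figure.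

Now the calculation, shapes first. The two minima are a chair and a twist-boat. The potential was trained to reproduce ωB97M-V/def2-TZVPD. The total pucker of the ring is 0.56 Å in the chair, 0.56 Å at the transition state and 0.78 Å in the twist-boat. The measure is electronic energy in the gas phase, the zero the starting form. Between the two minima stands a saddle point 6.5 kcal/mol above the start. Only one starting conformer was followed. End minus start comes to 0.6 kcal/mol, and the two count as level. The group joined through C1-O2 turns as well. This is the first leg of a ring inversion; the way on to the other chair was not computed. For the barrier the guess was 8.0 kcal/mol, 1.5 kcal/mol too high.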